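`[Pd+:5]<-1([CH2:6][CH2:4]c2n([C@H]3[C@H](O)[C@H](O)[C@H](O3)C)c3cc(c(cc3n2)Cl)Cl)<-[P:3](c2ccccc2)(CCC[P:1]1(c1ccccc1)c1ccccc1)c1ccccc1`

Next to the palladium Pd5 sit the phosphorus atoms P1 and P3 and the methylene carbon C6. C6 is bonded to C4, which carries H4 and a benzimidazole ring; chlorine atoms occupy the benzo edge of that ring, and one of its nitrogen atoms bears a sugar ring with hydroxyl groups and a methyl group. Phenyl groups sit on both phosphorus atoms, and a chain of methylene groups runs between them, closing a chelate ring through Pd5. The step reads as follows: `[Pd+:5]<-1([CH2:6][CH2:4]c2n([C@H]3[C@H](O)[C@H](O)[C@H](O3)C)c3cc(c(cc3n2)Cl)Cl)<-[P:3](c2ccccc2)(CCC[P:1]1(c1ccccc1)c1ccccc1)c1ccccc1>>[PdH+:5]<-1<-2(<-[P:3](CCC[P:1]1(c1ccccc1)c1ccccc1)(c1ccccc1)c1ccccc1)<-[CH2:6]=[CH:4]2c1n(c2cc(Cl)c(cc2n1)Cl)[C@@H]1O[C@H](C)[C@H]([C@H]1O)O`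

The drawing shows a beta-hydride elimination at cationic palladium. The ligands on Pd5 at the start include bis(diphenylphosphino)propane. The origin of both geometries and energies is the neural network potential OrbMol v2. An arrow shows a ligand atom that lends electrons to the metal, and arrows from neighbouring carbons stand together for one side-on hold. As drawn, Pd5-H4 forms, and C4-H4 breaks; C4 joins Pd5 as part of the bound alkene. The whole is a singly charged cation, taken without a counterion.

Two things stay open on the page. Does H4 already touch the metal before the step begins? At the start H4 and C4 are held by Pd5 in an agostic contact, which the drawing omits. Which group stands opposite which phosphorus atom around Pd5? At the start C6 stands across Pd5 from P1, at the end the former H4 from P3; rearranged forms were not examined.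

How far has the hydrogen travelled at the top of the barrier? C4-H4 moves from 1.17 Å in the starting form to 1.66 Å at the top of the barrier. Pd5-H4 is 1.59 Å at the top of the barrier and 1.55 Å in the final form. How does the metal hold the chain carbons along the way? Pd5-C4 is 2.32 Å in the starting form and 2.25 Å at the top of the barrier. At the top of the barrier Pd5-C6 comes to 2.15 Å; it is 2.03 Å in the starting form and 2.31 Å in the final form. What becomes of the bond joining the chain carbons? C6-C4 moves from 1.50 Å in the starting form to 1.41 Å at the top of the barrier and to 1.37 Å in the final form. How do the phosphorus atoms respond? Pd5-P3 is 2.25 Å in the starting form, 2.33 Å at the top of the barrier and 2.37 Å in the final form, and Pd5-P1 passes from 2.35 Å through 2.29 Å at the top of the barrier to 2.25 Å.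

OrbMol v2 approximates ωB97M-V/def2-TZVPD; a small network taught at this level on similar steps corrected the electronic energies. Electronic energies contain no zero-point energy, and a hydrogen moves in this step. The zero is the first minimum, in gas-phase electronic energy. On that footing the step passes over a barrier that comes to 4.5 kcal/mol. A single initial conformer underlies the barrier. The end lies 1.1 kcal/mol above the start.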